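The ring in which the bonds change holds five atoms, three nitrogens and two carbons, and the drawing labels them: `N#CC[N:2]=[N+:4]=[N-:1].C[Se][CH:7]=[CH2:5]>>C[Se][C@H:7]1[N:2](CC#N)[N:4]=[N:1][CH2:5]1`. As drawn, from left to right, this step is a 1,3-dipolar cycloaddition of an azide to an alkene.

The left side has two separate molecules. The azide `N#CC[N:2]=[N+:4]=[N-:1]` is a chain of three nitrogens, N2, N4 and N1, with a cyanomethyl group on the end nitrogen N2. In that chain N4 carries a formal positive charge and N1 a formal negative one. The alkene `[CH2:5]=[CH:7][Se]C` is a vinyl group on selenium, and selenium carries a methyl group as well. Of its two alkene carbons, C7 bears the selenium and C5 is a bare methylene end. The right side has one molecule, the triazoline `C[Se][C@@H:7]1[CH2:5][N:1]=[N:4][N:2]1CC#N`. Two bonds are new there. N2-C7 joins the azide nitrogen with the cyanomethyl group to the carbon with the selenium, and N1-C5 joins the other end of the azide to the methylene end. No bond is lost outright in the drawing. N2-N4 drops to a single bond, and C7-C5 drops to a single bond. The formal charges on N4 and N1 are gone on the right side. C7 is drawn there as a stereocentre, with one configuration.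

In this class two molecules become one; geometries, harmonic frequencies and energies are all computed at B3LYP-D3(BJ)/def2-SVP in the gas phase; a reaction energy here is the product side's energy less the reactant side's, taken between the separate, relaxed molecules of the two sides; free energies are for ideal gases at 298.15 K, each species at 1 atm. The electronic reaction energy of this step, -32.4 kcal/mol, becomes -14.4 kcal/mol in free energy: the correction amounts to +18.0 kcal/mol. +14.9 kcal/mol is the entropy term by itself: two freely moving molecules have become one, which trades translation and rotation for vibration; beside the entropy term stands +3.1 kcal/mol of zero-point energy and thermal enthalpy. Taking every class together, over 22,021 computed steps in which two molecules become one, none larger than 28 non-hydrogen atoms, the middle one of the corrections is +18.1 kcal/mol; four in five stay between +16.1 kcal/mol and +19.7 kcal/mol; a step of an unknown class can go by this: add 18.1 kcal/mol to its electronic reaction energy, give or take 2.0 kcal/mol. That margin comes from the classes counted, most of them cycloadditions, and does not hold for every class: many steps that join two molecules add only about 15 kcal/mol. Set apart as this class, 636 counted steps show a median correction of +17.5 kcal/mol, with +16.6 kcal/mol to +18.5 kcal/mol for four in five; this step's own correction lies inside that range. On a further step of the class the estimate of the reaction energy in free energy is its electronic reaction energy plus 17.5 kcal/mol, give or take 1.0 kcal/mol, that range's farthest reach from its median; a margin here is on the correction alone, not on the reaction energy's own accuracy. The coarser rule, worked on this step, gives -14.3 kcal/mol where the calculation has -14.4 kcal/mol: 0.1 kcal/mol apart, inside the coarser rule's margin of 2.0 kcal/mol. The class's rule on this step: -32.4 kcal/mol plus 17.5 kcal/mol gives -14.9 kcal/mol, 0.5 kcal/mol from the computed -14.4 kcal/mol, inside the class's margin of 1.0 kcal/mol; of the two the rule by the count of molecules lands nearer.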